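In `C1(=O)C(=C(O[C@](c2ccccc2)(CCc2ccccc2)C1)O)Sc1c(C(C)(C)C)[c:1]c(OC[CH:5]=[CH2:9])c(c1)C>>c1cc(CC[C@]2(OC(O)=C(C(C2)=O)Sc2c(C(C)(C)C)[c:1]3[C@@H:5](COc3c(C)c2)[CH2:9])c2ccccc2)ccc1` the bond to be made is C5-C1. C9-C5 drops to a single bond, and as drawn no bond breaks. As drawn, the step is a closure of a five-membered ring by an aryl radical onto an allyl group.

What sits on the reacting atoms? C1 is the aryl carbon with the open valence. One of its neighbours carries the tert-butyl group, and the other carries the ether oxygen of the allyl group. The sulfur substituent stands on the ring carbon beyond the tert-butyl carbon, and the methyl group on the ring carbon beyond the oxygen-bearing one. C5 is the inner carbon of the allyl double bond, joined to the methylene next to the oxygen, and C9 is the terminal methylene.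

What does the product look like? Its new ring holds C1, C5, that methylene, the oxygen and the aryl carbon bearing the oxygen. C9 stands outside this ring as a methylene radical on C5.

How far apart are C5 and C1 in the transition structure, and how long is C9-C5 there? The computed structure has C5-C1 at 2.24 Å at the saddle point, beside C9-C5 at 1.36 Å at the saddle.

What are these lengths to be set against? The drawn double bond gives C9-C5 measuring 1.32 Å in the path's first minimum. The closed ring has C5-C1 measuring 1.53 Å in the path's last minimum and C9-C5 at 1.49 Å at the product end of the path.

How large is the barrier, and where does the step finish? For the energies, values are gas-phase electronic energy, measured from the starting minimum. OrbMol v2 (a neural network potential) produced both energies and geometries. The ring closure has a 7.4 kcal/mol barrier. The step comes with a -24.4 kcal/mol reaction energy, from the first minimum to the last. The barrier is that of a single starting conformer. The potential imitates ωB97M-V in def2-TZVPD.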